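All right, let us start with what is drawn on the board. We have two ethers, `[CH2:6]=[CH:2][CH2:9][O:8][C:7](=[CH2:3])C(C)(C)C` and `[CH2:6]=[CH:2][CH2:9][O:8][C:7](=[CH2:3])c1ccc(C)cc1`. In both, O8 carries the same chain of C9, C2 and C6, with a double bond between C2 and C6. C7 carries O8, the methylene end C3 through a double bond, and the one group we vary: tert-butyl in one member, 4-methylphenyl in the other. The two reactions are `CC(C)(C)[C:7]([O:8][CH2:9][CH:2]=[CH2:6])=[CH2:3]>>CC(C)(C)[C:7](=[O:8])[CH2:3][CH2:6][CH:2]=[CH2:9]` and `Cc1ccc([C:7]([O:8][CH2:9][CH:2]=[CH2:6])=[CH2:3])cc1>>Cc1ccc([C:7](=[O:8])[CH2:3][CH2:6][CH:2]=[CH2:9])cc1`.

C3-C6 forms and O8-C9 breaks. C7-O8 rises to a double bond and C9-C2 rises to a double bond. C3-C7 drops to a single bond and C2-C6 drops to a single bond. The reacting atoms form a ring of six atoms at the transition state, a boat in both members. The varied group sits directly on C7, which forms no new bond and breaks none, though two of its bonds change order.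

What would we expect from these structures alone? The forecaster reasoned that electron density would be pulled toward O8 as the carbon-oxygen double bond began to form, and that C7 would be left electron-poor. It reasoned that the 4-methylphenyl group could feed electron density into C7 through its pi system. Its conjugation with the growing carbonyl should help in the same direction. The tert-butyl group was thought to offer no such help. Against this, the forecaster expected the ring to conjugate with the C3-C7 double bond in the reactant and cancel part of the benefit. The forecaster judged that the help at C7 would still outweigh this. The forecaster concluded that the 4-methylphenyl member should have the lower barrier, and it guessed the size of the gap.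

Barriers are counted from the reactant at its lowest located minimum; unless something else is named they are given in electronic energy, in the gas phase, at ωB97M-V/def2-TZVP//B3LYP-D3(BJ)/def2-SVP. The blind forecast that the 4-methylphenyl member would have the lower barrier holds: the barrier in electronic energy above the reactant at its lowest located minimum at ωB97M-V/def2-TZVP//B3LYP-D3(BJ)/def2-SVP in the gas phase for the 4-methylphenyl member, 34.2 kcal/mol, is lower than that for the tert-butyl member, 36.8 kcal/mol. On the size of the gap, the blind forecast of 2.0 kcal/mol for the gap by which the 4-methylphenyl member would lie below the other, both barriers taken in electronic energy above the reactant at its lowest located minimum at ωB97M-V/def2-TZVP//B3LYP-D3(BJ)/def2-SVP in the gas phase, came out 0.6 kcal/mol too small, which counts as a hit. Between the two members, the calculation has it that the barrier in electronic energy above the reactant at its lowest located minimum at ωB97M-V/def2-TZVP//B3LYP-D3(BJ)/def2-SVP in the gas phase of the tert-butyl member lies 2.6 kcal/mol above that of the 4-methylphenyl member.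

Now we look at the two transition states. The group stands on C7, and C3 and O8 are its neighbours in the ring. The bond to ask about next is C3-C6, at the neighbour C3, and then O8-C9, at the neighbour O8. By bond order is meant the Wiberg bond order in the IAO basis, at B3LYP-D3(BJ)/def2-SVP. The two members are about the same in the C3-C6 distance, the O8-C9 distance, the share of its change in bond order that C3-C6 has made and the share of its change in bond order that O8-C9 has made, all at the transition state. Within each member, at the transition state of the tert-butyl member, C3-C6 is less advanced than O8-C9, and O8-C9 is further along than C3-C6 at the transition state of the 4-methylphenyl member. On the way from reactant to product, the transition state is central in both members.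

The step ends at the ketones `C=CCCC(=O)C(C)(C)C` and `C=CCCC(=O)c1ccc(C)cc1`. For these two ends of the step, the reaction energy in electronic energy between the separate, relaxed molecules of the two sides at ωB97M-V/def2-TZVP//B3LYP-D3(BJ)/def2-SVP in the gas phase for the 4-methylphenyl member, -21.3 kcal/mol, and that for the tert-butyl member, -20.3 kcal/mol, are about the same. On the board beside all this goes a second pair of barriers, and in the calculation the barrier in electronic energy above the reactant at its lowest located minimum at B3LYP-D3(BJ)/def2-SVP in the gas phase for the tert-butyl member, 30.4 kcal/mol, is higher than that for the 4-methylphenyl member, 28.6 kcal/mol.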